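Take the step as drawn and read off which groups sit on or next to the reacting atoms: `CC(=O)N[C@H]1C[C@@H:9]2[CH:4]=[N:7][C@@:3]1(C)[N:1]=[N:2]2>>CC(=O)N[C@H]1C[CH:9]=[CH:4][N:7]=[C:3]1C.[N:2]#[N:1]`. The step drawn here, read from left to right, is a retro-Diels-Alder loss of dinitrogen from the bicyclic adduct of an azine and an alkene.

What do you see in the reactant? It has two bridgeheads, C3 and C9, linked by three bridges of two atoms each. Any two of these bridges close a six-membered ring. And what stands on the bridgeheads? C3 carries a methyl group and no hydrogen, while C9 carries one hydrogen.

Now the bridges. One is the nitrogen pair N1 and N2, joined by a double bond, with N1 on C3 and N2 on C9. The second is C4 and N7, also joined by a double bond: C4 is attached to C9 and carries one hydrogen, and N7 is attached to C3. The third bridge is saturated. A methylene group stands next to C9, and a ring carbon stands next to C3. That ring carbon carries one hydrogen and an acetamido group, attached through its nitrogen, which in turn bears one hydrogen and the acetyl group.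

Which bonds break? There are two, C3-N1 and N2-C9, the single bonds that tie the nitrogen pair to the bridgeheads. What becomes of that pair? N1-N2 rises to a triple bond, and the pair leaves as dinitrogen. And the bridge of C4 and N7? C3-N7 rises to a double bond, C4-N7 drops to a single bond, and C9-C4 rises to a double bond.

You are left with one six-membered ring with N7 as its ring nitrogen. The methyl group stays on C3, one hydrogen stays on each of C4 and C9, and the saturated bridge and its acetamido group keep all their bonds.

In this class one molecule passes through the saddle point; level, geometries and harmonic frequencies: B3LYP-D3(BJ)/def2-SVP; an ideal gas, 298.15 K, 1 atm; barriers count from the reactant at its lowest located minimum. A Gibbs free energy of activation adds to the electronic barrier the changes in zero-point energy, thermal enthalpy and, times minus the temperature, entropy. A correction of -2.2 kcal/mol leads from 6.8 kcal/mol in electronic energy to 4.6 kcal/mol in free energy. The entropy term alone comes to -0.7 kcal/mol: a single molecule keeps its translation and nearly all its rotation on the way to the saddle point. Four in five of 214 counted reactions of the class show a correction from -2.4 kcal/mol to -1.9 kcal/mol, median -2.2 kcal/mol; here it lies inside that range. Taking 2.2 kcal/mol off the electronic barrier of each of these reactions gave the one in free energy to within 0.3 kcal/mol in at least four cases in five: the margin to keep. Here: 4.6 kcal/mol with the median correction, 4.6 kcal/mol by the calculation: 0.0 kcal/mol apart, inside the margin.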